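Where do I begin with this step, and what do I allow for on the next one of its kind?

Begin with the groups on the reacting atoms, and read them off the drawing: `[H]/N=[C:5](/[C:9](C)=[N:3]\C)[NH:2]N>>C[N:3]([C:9](C)=[C:5]=N)[NH:2]N`. The steps classed with this one are steps that start from one molecule, taken from a public data set and computed anew; they share one pattern of bonds with it: a nitrogen-nitrogen bond forms, a carbon-nitrogen bond breaks, a carbon-carbon single bond becomes a double bond and a carbon-nitrogen double bond becomes a single bond. Membership goes by the changing bonds and by which of them share an atom, not by what else the molecule bears; the largest member has 9 non-hydrogen atoms.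

The reactant is an open-chain molecule with no ring. C5 carries three groups: a double-bonded imine nitrogen with one hydrogen on it, C9, and N2. That N2 bears one hydrogen and an amino group, and is the inner nitrogen of a hydrazino group. C9 bears a methyl group and is double-bonded to N3, and N3 carries a methyl group of its own. In the drawing, C5 and C9 stand between N2 and N3. The hydrazino group travels from one end of this three-atom chain to the other. N2-C5 breaks and N2-N3 forms in the same step. C5-C9 rises to a double bond, and C9-N3 drops to a single bond. At the saddle point, N2, C5, C9 and N3 form a ring of four atoms. The product has two cumulated double bonds running from C9 through C5 to the imine nitrogen, and N3 now bears the hydrazino group beside its methyl group and C9.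

Electronic energies in the gas phase, barriers from the minimum at the reactant end of the path; both levels on geometries from B3LYP-D3(BJ)/def2-SVP. Between M06-2X/def2-TZVP and ωB97M-V/def2-TZVP this step's barrier moves by -0.8 kcal/mol: from 88.8 kcal/mol to 88.0 kcal/mol. The 67 steps of its class computed alike show -1.4 kcal/mol in the median for that change, eight of ten between -2.2 kcal/mol and -0.8 kcal/mol: this step lies at the upper edge of that span. The barrier at ωB97M-V/def2-TZVP of a next step computed alike is estimated by its barrier at M06-2X/def2-TZVP with the class's median added, give or take 0.8 kcal/mol: in the class itself that held for eight of ten or more of the steps. Left as it stands, this step's 88.8 kcal/mol at M06-2X/def2-TZVP lies 0.8 kcal/mol from its barrier at ωB97M-V/def2-TZVP; the class's median added gives a sum of 87.4 kcal/mol, 0.6 kcal/mol away: within the allowance. This step belongs to the 67 steps counted.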